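At the reactant end of the path no bond has started to change, so the sceptic's opening task is simply to establish what is there. Two molecules stand side by side, and the reaction as drawn is `C/[N:9]=[N+:3](\C)[N-:7]c1cccc(Cl)c1.FC(F)(F)[C:5]#[CH:1]>>C[N:9]1[N:3](C)[N:7](c2cccc(Cl)c2)[C:5](C(F)(F)F)=[CH:1]1`. As drawn, from left to right, this step is a 1,3-dipolar cycloaddition of an azimine to an alkyne.

What can be read from the drawing alone? In `C/[N:9]=[N+:3](\C)[N-:7]c1cccc(Cl)c1` a chain of three nitrogen atoms runs N9, N3, N7. N9 carries a methyl group and is drawn doubly bonded to N3. N3 carries the second methyl group and a formal positive charge. N7 carries a formal negative charge and the chlorophenyl ring. In `[CH:1]#[C:5]C(F)(F)F` the carbon atoms C5 and C1 share a triple bond, with the trifluoromethyl group on C5 and a hydrogen on C1.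

The same reading tells us what has to happen. N9-C1 forms and N7-C5 forms, and these two new bonds close a five-membered ring of N9, N3, N7, C5 and C1. N9-N3 drops to a single bond. C1-C5 is a triple bond on the left and a double bond in the ring. N3-N7 is a single bond in both drawings, so the drawing alone is silent on it.

A drawing holds no distance and no energy, and those are what remain to be known. How far apart are the atoms that must meet? Where on the path does the transition state lie, and how high is it? Does anything stand between the two ends of the path? How far apart in energy are those ends?

Any height needs a convention behind it: energies are given in electronic energy at B3LYP-D3(BJ)/def2-SVP in the gas phase, unless something else is named, and a barrier is counted from the complex of the two partners. For the bonds, charges are IAO charges and bond orders are Wiberg bond orders in the IAO basis.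

The atoms to watch are the two pairs that must meet, N9 with C1 and N7 with C5: 24% into the stretch of the path in which the bonds change, the electronic energy at B3LYP-D3(BJ)/def2-SVP in the gas phase stands at 13.8 kcal/mol above the complex of the two partners; N9-C1 is 2.21 Å long (bond order 0.21), N7-C5 is 2.51 Å long (0.12).

Where, then, is the saddle point? In the calculation, the transition state lies at 41% of the stretch of the path in which the bonds change. Judged by how far the bond changes have come, the transition state is early.

How high does it stand? The climb to it comes out as a barrier of 16.2 kcal/mol in electronic energy above the complex of the two partners at B3LYP-D3(BJ)/def2-SVP in the gas phase. Beside that stands a barrier of 18.1 kcal/mol in electronic energy above the complex of the two partners at ωB97M-V/def2-TZVP//B3LYP-D3(BJ)/def2-SVP in the gas phase.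

Does an intermediate interrupt the way across? The path has a single stage.

Past the saddle point, the same two pairs of atoms are the ones to check again. There, 99% into the stretch of the path in which the bonds change, the electronic energy at B3LYP-D3(BJ)/def2-SVP in the gas phase stands at 28.6 kcal/mol below the complex of the two partners; N9-C1 is 1.41 Å long (bond order 1.13), N7-C5 is 1.63 Å long (0.88). At 99% of that stretch the path is not yet at its end: the energy there lies 23.0 kcal/mol above the minimum at the product end of the path. The calculation gives a reaction energy of -51.6 kcal/mol in electronic energy between the minima at the two ends of the path at B3LYP-D3(BJ)/def2-SVP in the gas phase.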